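`c1coc([C:9]2=[CH:5][CH2:13][CH2:6][CH:2]=[CH:12]2)c1.N#C/[CH:4]=[CH:3]\C#N`

A furan ring sits on C9 of the six-membered ring of `c1coc([C:9]2=[CH:5][CH2:13][CH2:6][CH:2]=[CH:12]2)c1`. C9 belongs to the double bond C9-C5, and the ring holds a second double bond, C2-C12, with C12 bonded to C9, so the two double bonds form a conjugated diene. The remaining ring atoms, C13 and C6, are neighbouring methylene carbons: C13 stands next to C5, C6 stands next to C2, and each carries two hydrogens and no other group. One of the hydrogens on C13 is named H13, and one of those on C6 is named H6. The partner `N#C/[CH:4]=[CH:3]\C#N` offers one double bond, C4-C3, with one hydrogen and one cyano group on each carbon, the two cyano groups cis as drawn. The reaction as drawn is `c1coc([C:9]2=[CH:5][CH2:13][CH2:6][CH:2]=[CH:12]2)c1.N#C/[CH:4]=[CH:3]\C#N>>c1coc(-[c:9]2[cH:12][cH:2][cH:6][cH:13][cH:5]2)c1.N#C[CH2:4][CH2:3]C#N`. Reading the two sides against each other, each carbon skeleton stays intact, and what crosses from one molecule to the other is a pair of hydrogens. H13 leaves C13 and ends on C4, and H6 leaves C6 and ends on C3. So H13-C13 and C6-H6 break, and H13-C4 and H6-C3 form. C4-C3 drops to a single bond, which turns C4 and C3 into the two methylene carbons of `N#C[CH2:4][CH2:3]C#N`, each still bearing its cyano group. In the ring, C13-C6, C13-C5, C6-C2 and C9-C12, all drawn single in the diene, gain double-bond character, and C2-C12 and C9-C5 give up double-bond character, so the six carbons end as the phenyl ring of `c1coc(-[c:9]2[cH:12][cH:2][cH:6][cH:13][cH:5]2)c1`. The furan ring stays bonded to C9, and its atoms take no part in the bond changes. No structure was relaxed in a solvent: each number there rests on single points at the gas-phase geometries and is set against the gas phase; energies are electronic, at B3LYP-D3(BJ)/def2-SVP, the barrier counted from the complex of the two partners; 0.5 kcal/mol or less counts as about the same. The calculation gives the transfer of H13 and H6 a barrier of 26.6 kcal/mol in the gas phase. In the conductor-like model acetonitrile lowers the barrier by 3.1 kcal/mol and toluene lowers it by 1.6 kcal/mol. In SMD acetonitrile lowers the barrier by 3.0 kcal/mol and toluene lowers it by 1.1 kcal/mol. For each solvent the two continuum models, the conductor-like one and SMD, give barriers within 0.5 kcal/mol of each other. Charges are IAO charges. The named atoms, as drawn, are the six ring carbons C9, C5, C13, C6, C2 and C12, the double-bond carbons C4 and C3 of the partner, and the hydrogens H13 and H6; at them H13-C13 and C6-H6 break, H13-C4 and H6-C3 form, C13-C6, C13-C5, C6-C2 and C9-C12 gain double-bond character, C2-C12 and C9-C5 give it up, and C4-C3 drops to a single bond. The named atoms bear 0.11 e more charge, whatever its sign, at the transition state than at the reactant end of the path. Take 100 steps computed alike whose named atoms bear over 0.10 e more charge, signs aside, at the transition state: acetonitrile in the conductor-like model lowers the barrier in 62 of them, leaves it about the same in 21 and raises it in 17; this step is among the 62 with the lower barrier; in SMD acetonitrile lowers this step's barrier. This step's gas-phase barrier is better taken from ωB97M-V/def2-TZVP, which on the same geometries gives 36.8 kcal/mol.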